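`C[C:2](=O)[O:6]/[C:7](C)=[N:3]/c1ccco1`

Each of the two reacting carbons of the starting molecule carries a methyl group: C2 is the carbonyl carbon of an acetyl group, and C7 is an imine carbon, double-bonded to N3. O6 bridges these two carbons, with a single bond to each. N3 bears a furan ring, a five-membered ring of four carbons and one oxygen, attached through the ring carbon next to the ring oxygen. N3 carries no hydrogen. The step as drawn is `C[C:2](=O)[O:6]/[C:7](C)=[N:3]/c1ccco1>>C[C:2](=O)[N:3](c1ccco1)[C:7](C)=[O:6]`. As drawn, from left to right, this step is a Mumm rearrangement.

Reactant and product are isomers, and neither carries a formal charge. Four bonds between the labelled atoms change. The acetyl group on O6 changes its partner: the new bond N3-C2 forms and O6-C2 breaks. C2 keeps its methyl group and its carbonyl oxygen, and its third neighbour is now N3 in place of O6. At the other reacting carbon, C7-O6 rises to a double bond and C7-N3 drops to a single bond. O6 and N3 are attached to C7 on both sides of the reaction, and C7 keeps its methyl group as well. The furan ring stands outside the list of changing bonds and stays on N3. What is new in the product is an imide: N3 has three single bonds, to C2, to C7 and to the furan ring, and C7 with O6 is now a second acetyl group on that nitrogen.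

Barriers from the reactant at its lowest located minimum, in electronic energy, in the gas phase, on geometries optimised at B3LYP-D3(BJ)/def2-SVP. 19.3 kcal/mol at B3LYP-D3(BJ)/def2-SVP, 19.6 kcal/mol at ωB97M-V/def2-TZVP: this step's barrier moves by +0.3 kcal/mol between the two. For that change the class's median is +1.9 kcal/mol over 96 steps computed alike; eight of ten lie between +0.8 kcal/mol and +2.7 kcal/mol; this step lies under the lower end of that span. The barrier at B3LYP-D3(BJ)/def2-SVP with the class's median added came within 1.1 kcal/mol of the barrier at ωB97M-V/def2-TZVP in eight of ten or more of these steps: allow for as much on a next step of the class. For this step the sum is 21.2 kcal/mol and the barrier at ωB97M-V/def2-TZVP 19.6 kcal/mol: 1.6 kcal/mol apart, outside the allowance; without the median added the miss is 0.3 kcal/mol; this step is itself among the 96 steps counted.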